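`CCOC(=O)/[CH:3]=[S+:2]/[O-:7].CS[CH:1]=[CH2:6]`

The ring of five atoms in which the bonds change is made of C3, S2 and O7 of the sulfine `CCOC(=O)/[CH:3]=[S+:2]/[O-:7]` and C1 and C6 of the alkene `CS[CH:1]=[CH2:6]`. C3 bears the ester group, C1 bears the methylthio group, and C6 is the methylene end. Two new bonds have to close this ring, one at C3 and one at O7. Which alkene carbon goes to which end of the sulfine? The drawing leaves both pairings open. In `CCOC(=O)/[CH:3]=[S+:2]/[O-:7].CS[CH:1]=[CH2:6]>>CCOC(=O)[C@H:3]1[S:2][O:7][CH2:6][C@H:1]1SC`, C3-C1 and O7-C6 form, with the substituted carbon bound to carbon. In `CCOC(=O)/[CH:3]=[S+:2]/[O-:7].CS[CH:1]=[CH2:6]>>CCOC(=O)[C@H:3]1[S:2][O:7][C@@H:1](SC)[CH2:6]1`, C3-C6 and O7-C1 form, with the substituted carbon bound to oxygen. In both pairings C3-S2 drops to a single bond and C1-C6 drops to a single bond. Each pairing also comes in an endo and an exo form, with the methylthio group as the reference group, and four products can be drawn: `CCOC(=O)[C@H]1SOC[C@H]1SC`, `CCOC(=O)[C@@H]1C[C@H](SC)OS1`, `CCOC(=O)[C@@H]1SOC[C@H]1SC` and `CCOC(=O)[C@H]1C[C@H](SC)OS1`.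

One definition is needed here. By bond order is meant the Wiberg bond order in the IAO basis, at B3LYP-D3(BJ)/def2-SVP. The drawing settles none of what comes next. At each transition state, how long is each new bond and how far has it come? What barrier does each path have? And what goes with that barrier?

Start with C3 and C1. The endo substituted carbon at carbon path: this sulfine has two forms, and this step starts from the one with the larger group on carbon across from the oxygen; its barrier and reaction energy count from that form alone. The optimised structure has 2.36 Å for C3-C1 and 1.95 Å for O7-C6 at the transition state of the endo substituted carbon at carbon path. Is a length enough? A sceptic asks for a second measure, and bond order is the one to hand. C3-C1 stands at 32% of its change in bond order, and O7-C6 stands at 46% of its change in bond order.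

Now the other pairing, with C3-C6 and O7-C1 as the new bonds. The endo substituted carbon at oxygen path: this sulfine has two forms, and this step starts from the one with the larger group on carbon across from the oxygen; its barrier and reaction energy count from that form alone. Its saddle point has 1.96 Å for C3-C6 and 2.88 Å for O7-C1 at the transition state of the endo substituted carbon at oxygen path. The same test by bond order applies here. C3-C6 stands at 53% of its change in bond order, and O7-C1 stands at 15% of its change in bond order.

Do those figures carry over to the exo forms? Each has to be looked at on its own. The exo substituted carbon at carbon path: this sulfine has two forms, and this step starts from the one with the larger group on carbon across from the oxygen; its barrier and reaction energy count from that form alone. In the calculation this saddle point has 2.41 Å for C3-C1 and 1.94 Å for O7-C6 at the transition state of the exo substituted carbon at carbon path. In bond order, C3-C1 stands at 30% of its change in bond order, and O7-C6 stands at 46% of its change in bond order.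

One path is left. The exo substituted carbon at oxygen path: this sulfine has two forms, and this step starts from the one with the larger group on carbon across from the oxygen; its barrier and reaction energy count from that form alone. Its optimised saddle point has 2.03 Å for C3-C6 and 2.49 Å for O7-C1 at the transition state of the exo substituted carbon at oxygen path. In bond order, C3-C6 stands at 48% of its change in bond order, and O7-C1 stands at 22% of its change in bond order.

Geometry gives no energy, and the barriers have to be asked for in their own right. What are they? Here the level is ωB97M-V/def2-TZVP//B3LYP-D3(BJ)/def2-SVP in the gas phase, energies are told in electronic energy and a barrier is measured from the separated molecules, save where something else is named. Across the four saddle points, in rising order of the barrier in electronic energy above the separated molecules at ωB97M-V/def2-TZVP//B3LYP-D3(BJ)/def2-SVP in the gas phase: the endo substituted carbon at oxygen path, 9.3 kcal/mol; the exo substituted carbon at oxygen path, 13.4 kcal/mol; the endo substituted carbon at carbon path, 20.7 kcal/mol; the exo substituted carbon at carbon path, 22.4 kcal/mol.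

What does that mean for the two forms of the pairing at oxygen? The barrier in electronic energy above the separated molecules at ωB97M-V/def2-TZVP//B3LYP-D3(BJ)/def2-SVP in the gas phase of the endo substituted carbon at oxygen path lies 4.1 kcal/mol below that of the exo substituted carbon at oxygen path. The endo substituted carbon at oxygen path is favoured over the exo substituted carbon at oxygen path, of the paths computed. And what of the two pairings in the endo form? The barrier in electronic energy above the separated molecules at ωB97M-V/def2-TZVP//B3LYP-D3(BJ)/def2-SVP in the gas phase of the endo substituted carbon at oxygen path lies 11.4 kcal/mol below that of the endo substituted carbon at carbon path.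

What sets these transition states apart? Which new bond has come further in the pairing at oxygen? At the transition state of the endo substituted carbon at oxygen path, C3-C6 is further along than O7-C1, and C3-C6 is further along than O7-C1 at the transition state of the exo substituted carbon at oxygen path. Where do the saddle points stand along their paths? The transition state is early in all four paths.

One quantity is still open: what reaction energy does each path have? In rising order of the reaction energy in electronic energy between the separate, relaxed molecules of the two sides at ωB97M-V/def2-TZVP//B3LYP-D3(BJ)/def2-SVP in the gas phase: the exo substituted carbon at oxygen path, -39.9 kcal/mol, and the endo substituted carbon at oxygen path, -39.6 kcal/mol, about the same; the exo substituted carbon at carbon path, -37.3 kcal/mol; the endo substituted carbon at carbon path, -35.1 kcal/mol. Does the reaction energy go along with the barrier here? Among the four paths, in four of the five pairs that differ in both, the lower barrier in electronic energy above the separated molecules at ωB97M-V/def2-TZVP//B3LYP-D3(BJ)/def2-SVP in the gas phase goes with the lower reaction energy between the separate, relaxed molecules of the two sides, in the other one with the higher; in one further pair the barrier differs though the reaction energy does not.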